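The question is which bonds change in this step, between which named atoms, and what sits at those atoms. As drawn in `[CH3:5][S:3][S@:2](=[O:9])c1c(F)c(F)c(F)c(F)c1F`, S2 bears three groups: a pentafluorophenyl ring, the oxygen O9 on a double bond, and the sulfur S3. S3 has one other neighbour, the methyl carbon C5, and H5 is one of the three hydrogens on C5. The five fluorines occupy every ring carbon other than the one bonded to S2. S2 also has a defined configuration in the drawing. The step as drawn is `Fc1c(F)c(F)c([S@:2]([S:3][CH3:5])=[O:9])c(F)c1F>>[CH2:5]=[S:3].Fc1c(F)c(F)c([S:2][OH:9])c(F)c1F`. As drawn, from left to right, this step is a syn elimination of a thiosulfinate over five centres, giving a thiocarbonyl compound and a sulfenic acid.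

Two bonds break, H5-C5 and S3-S2, and one forms, H5-O9. H5 passes from C5 to O9, the oxygen on the sulfur that holds S3. C5-S3 rises to a double bond, which leaves C5 with two hydrogens and S3 with C5 as its only neighbour in the thiocarbonyl compound `[CH2:5]=[S:3]`. S2-O9 drops to a single bond, and O9 then carries the former H5 in the sulfenic acid `[OH:9][S:2]c1c(F)c(F)c(F)c(F)c1F`, where S2 has two single bonds, one to O9 and one to the aryl ring, and no stereocentre is drawn. At the saddle point, H5, C5, S3, S2 and O9 form a ring of five atoms.

The zero of every barrier is the reactant at its lowest located minimum; a solvent model enters by single points alone, on the geometries optimised in the gas phase; every barrier here is an electronic energy at B3LYP-D3(BJ)/def2-SVP. For this step the calculation gives a barrier of 16.0 kcal/mol in the gas phase and of 17.1 kcal/mol in a conductor-like polarizable continuum model of acetonitrile; that makes a shift of +1.1 kcal/mol. In the class as counted, 89 steps, this change of medium moves the barrier by +0.9 kcal/mol in the median; +0.1 kcal/mol to +1.5 kcal/mol covers eight of ten steps; this step belongs to those counted and lies within that span. When a further step of the class is taken up, the estimate of the barrier in the conductor-like model of acetonitrile is the value in the gas phase plus 0.9 kcal/mol; that estimate has a margin of 0.8 kcal/mol (so far does the span reach from its median); no error of a continuum model is in that margin, only the spread of the shift; more than half of the median shift is margin here (0.8 kcal/mol of 0.9 kcal/mol): the direction carries to a further step, the size much less so. Carried out on this step, the rule gives 16.0 kcal/mol plus 0.9 kcal/mol, that is 16.9 kcal/mol; the barrier computed in the conductor-like model of acetonitrile is 17.1 kcal/mol, so that 0.2 kcal/mol lies between the two, inside the margin; the barrier in the gas phase, left as it is, lies 1.1 kcal/mol from the value computed in the conductor-like model of acetonitrile. Oxidised sulfur needs a larger basis than def2-SVP. This step's gas-phase barrier is better taken from ωB97M-V/def2-TZVP, which on the same geometries gives 26.4 kcal/mol.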